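Question: which bonds change in the step `C=[N:1][C@H:2](N)[N:9](C)[CH:5]=C>>C/[N:9]=[CH:2]/N.C=[N:1][CH:5]=C`, in what sequence, and how high is its barrier?

C2 carries a hydrogen, an amino group, N1 and N9. Besides C2, N1 has a methylene end as its only neighbour, joined by a double bond. N9 carries a methyl group and C5, and C5 bears a hydrogen and a methylene end joined by a double bond. On the product side stand `C/[N:9]=[CH:2]/N`, where N9 and C2 are doubly bonded and C2 keeps the amino group, and `C=[CH:5][N:1]=C`, where N1 is joined to C5. Reading the two sides against each other, C5-N1 forms, N9-C5 breaks and C2-N1 breaks, while C2-N9 rises to a double bond. Two bonds break and one forms. The vinyl group passes from N9 to N1. At the transition state the reacting atoms N1, C2, N9 and C5 form a ring of four atoms.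

From the structures one would expect the amino group and N9 to push into C2 and loosen C2-N1. The forecaster reasoned that N1 would then attack C5. It reasoned that N9-C5 would lengthen seriously only once N1 had a grip on C5. C5-N1 should therefore run ahead of N9-C5. The forecaster pictured a path in two stages: C2-N1 would loosen in the first, and N1 would bond to C5 in the second. The transition state should sit about midway along the path. The forecaster judged that help from the lone pairs would lower the cost of a four-centre transfer somewhat.

For the path, energies are given in electronic energy at B3LYP-D3(BJ)/def2-SVP in the gas phase, unless something else is named, and a barrier is counted from the minimum at the reactant end of the path. The bond orders are of Wiberg's kind, in the IAO basis. The bonds to watch are C5-N1, N9-C5 and C2-N1. 26% into the stretch of the path in which the bonds change, the electronic energy at B3LYP-D3(BJ)/def2-SVP in the gas phase stands at 43.2 kcal/mol above the minimum at the reactant end of the path; C5-N1 is 1.90 Å long (bond order 0.26), N9-C5 is 1.51 Å long (0.94), C2-N1 is 1.45 Å long (0.95).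

Where does the transition state lie? The transition state lies at 50% of the stretch of the path in which the bonds change. The blind forecast that the transition state would be central holds: judged by how far the bond changes have come, the transition state is central.

The calculation gives a 63.9 kcal/mol barrier in electronic energy above the minimum at the reactant end of the path at B3LYP-D3(BJ)/def2-SVP in the gas phase. Beside it stands a 63.7 kcal/mol barrier in electronic energy above the minimum at the reactant end of the path at ωB97M-V/def2-TZVP//B3LYP-D3(BJ)/def2-SVP in the gas phase. The blind forecast of 38.0 kcal/mol for the barrier in electronic energy above the minimum at the reactant end of the path at B3LYP-D3(BJ)/def2-SVP in the gas phase lies 25.9 kcal/mol under the calculated value.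

Do the bonds change together or one after the other? Along the path C2-N1 lags behind C5-N1, and along the path N9-C5 changes before C2-N1. The guess that C2-N1 would loosen before N1 bonds to C5 does not hold. Concerning C5-N1 and N9-C5, the blind forecast that C5-N1 would change before N9-C5 along the path has the numbers leaning in its favour: early in the path they put C5-N1 ahead, though not by enough on every measure for a firm call. As for the shape of the path, the forecast that the path would run in two stages does not hold: the path runs in one stage.

Next, look at C2-N1 once more. 100% into the stretch of the path in which the bonds change, the electronic energy at B3LYP-D3(BJ)/def2-SVP in the gas phase stands at 28.4 kcal/mol above the minimum at the reactant end of the path; C5-N1 is 1.40 Å long (bond order 1.09), N9-C5 is 2.72 Å long (0.01), C2-N1 is 2.18 Å long (0.12). The point at 100% of that stretch is not the path's end: its energy stands 22.6 kcal/mol above the minimum at the product end of the path. The step has a reaction energy in electronic energy between the minima at the two ends of the path at B3LYP-D3(BJ)/def2-SVP in the gas phase that comes to 5.8 kcal/mol.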